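Look at what sits on the reacting atoms in `CC(C)/[CH:7]=[S+:8]/[O-:4].C[C:5](C(=O)C(F)(F)F)=[CH2:2]>>CC(C)[C@@H:7]1[S:8][O:4][CH2:2][C@:5]1(C)C(=O)C(F)(F)F`. What do you find on the left-hand molecule? C7 carries one hydrogen and an isopropyl group, and a double bond joins it to S8. S8 bears a formal positive charge and is bonded to O4, which bears a formal negative charge. You have a chain of three atoms, C7, S8 and O4, whose two ends are C7 and O4.

And the other molecule? C5 and C2 share a double bond. C2 is a bare methylene end with two hydrogens. C5 carries a methyl group and a carbonyl group, and the carbonyl carbon in turn bears a trifluoromethyl group.

What has to happen to reach the product? Read its five-membered ring: S8 is joined to O4, O4 to C2, C2 to C5, C5 to C7, and C7 back to S8. Two bonds form, C7-C5 and O4-C2. Which carbon meets which? C7, with its isopropyl group, meets C5, and O4 meets the methylene end C2. The two carbons that bear substituents are neighbours in the ring, and C5 now has four carbons around it. C7-S8 drops to a single bond, and C5-C2 drops to a single bond. S8-O4 is drawn as a single bond on both sides, and the formal charges on S8 and O4 are gone in the product.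

All of this happens in one step. At the saddle point the reacting atoms form a ring of five atoms, and the transition state is endo, with the carbonyl group s-cis to the C5-C2 double bond. How high is the barrier to reach it?

No structure was relaxed in a solvent: each number there rests on single points at the gas-phase geometries and is set against the gas phase; energies are electronic, at B3LYP-D3(BJ)/def2-SVP, the barrier counted from the complex of the two partners; 0.5 kcal/mol or less counts as about the same. For this step the calculation gives a barrier of 9.5 kcal/mol in the gas phase. The conductor-like model raises the barrier by 0.2 kcal/mol in acetonitrile and raises it by 0.1 kcal/mol in toluene: both count as about the same as in the gas phase. SMD lowers the barrier by 0.2 kcal/mol in acetonitrile and lowers it by 0.2 kcal/mol in toluene: both count as about the same as in the gas phase. The conductor-like model and SMD lie within 0.5 kcal/mol of each other in the barrier, for each solvent. By charge is meant the IAO charge. The labelled atoms are C7, S8 and O4 of the chain and the two alkene carbons C5 and C2; at them C7-C5 and O4-C2 form, C7-S8 and C5-C2 drop to single bonds, and S8-O4 is drawn single on both sides. At the transition state the labelled atoms bear 0.43 e less charge, signs aside, than at the reactant end of the path. Of every 100 steps computed alike whose labelled atoms bear over 0.10 e less charge, signs aside, at the transition state, acetonitrile in the conductor-like model lowers the barrier in 31, leaves it about the same in 35 and raises it in 34: this step is one of the 35 with about the same barrier; in SMD acetonitrile leaves this step's barrier about the same. The def2-SVP basis is too small for the bonds of oxidised sulfur. B3LYP-D3(BJ)/def2-SVP puts this step's gas-phase barrier too low: on the same geometries ωB97M-V/def2-TZVP gives 16.9 kcal/mol.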